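In the step `O=C1CC[N+:9](=[CH2:1])[N-:4]1.C/[N:3]=[CH:7]/CCC#N>>C[N:3]1[CH2:1][N:9]2CCC(=O)[N:4]2[C@H:7]1CCC#N`, which of the two new bonds has come further at the transition state? The step drawn here, read from left to right, is a 1,3-dipolar cycloaddition of an azomethine imine to an imine. Partner A is `[CH2:1]=[N+:9]1CCC(=O)[N-:4]1`, which bears C1, N4 and N9, and partner B is `C/[N:3]=[CH:7]/CCC#N`, which bears N3 and C7. Partner A is a five-membered ring with a carbonyl group. Within that ring, N9 carries a formal positive charge and N4 a formal negative charge. N4 stands next to the carbonyl carbon, and the methylene end C1 sits outside the ring, attached to N9 by a double bond. In partner B, N3 bears a methyl group and is double-bonded to C7, which bears a chain of two methylene groups ending in a cyano group. Two bonds form, C1-N3 and N4-C7. N4 and N9 are bonded to each other, so these new bonds close a ring. The product holds two five-membered rings that share a nitrogen-nitrogen bond. In the same step, C1-N9 and N3-C7 each drop to a single bond. Do the two new bonds progress in step, or does one run ahead? Which partner gives electrons, and what does it cost to bend each partner into shape?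

By bond order is meant the Wiberg bond order in the IAO basis, by charge the IAO charge, at B3LYP-D3(BJ)/def2-SVP. The saddle point, of endo shape, has a single imaginary frequency of 435i cm-1 and 1.93 Å for C1-N3 and 2.37 Å for N4-C7 at the transition state. The path ends with a C1-N3 distance of 1.46 Å at the product end of the path and an N4-C7 distance of 1.47 Å. The bond order of C1-N3 at the transition state, 0.46, is larger than that of N4-C7, 0.22. Of the drawn double bonds, the saddle point has C1-N9 with a bond order of 1.37 at the transition state and N3-C7 with a bond order of 1.59. In terms of progress, C1-N3 has made 44% of its change in bond order, and N4-C7 has made 24% of its change in bond order. Along the path N4-C7 lags behind C1-N3. In the motion across the saddle point, of the stretching of the two forming bonds in the imaginary mode, C1-N3 makes up 92%. The step has a synchronicity of 0.70 at the transition state. The path has a single stage, and the transition state is early.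

On the flow of electrons, partner B has given up 0.07 e of charge at the transition state, and partner A has taken up 0.07 e of charge at the transition state. In the frontier orbitals, the gap from the HOMO of partner A to the LUMO of partner B at B3LYP-D3(BJ)/def2-SVP, 5.7 eV, is larger than the gap from the HOMO of partner B to the LUMO of partner A at B3LYP-D3(BJ)/def2-SVP, 5.4 eV.

Unless something else is named, barriers are counted from the complex of the two partners and given in enthalpy, in the gas phase, at PBE0-D3(BJ)/def2-SVP//B3LYP-D3(BJ)/def2-SVP. For the cost of bending, the electronic distortion energy of partner A at B3LYP-D3(BJ)/def2-SVP in the gas phase, 14.2 kcal/mol, is larger than that of partner B, 7.3 kcal/mol. Against this stands an electronic interaction energy of -21.1 kcal/mol between the two distorted partners at the transition state at B3LYP-D3(BJ)/def2-SVP in the gas phase. How high is the barrier? In the calculation, level after level on the same structures (the saddle point and the minima on both sides, from B3LYP-D3(BJ)/def2-SVP), the barrier in enthalpy above the complex of the two partners in the gas phase reads 11.6 kcal/mol at B3LYP-D3(BJ)/def2-SVP, 14.1 kcal/mol at B3LYP-D3(BJ)/def2-TZVP, 12.1 kcal/mol at M06-2X/6-311+G(d,p), 13.7 kcal/mol at M06-2X/def2-TZVP and 9.7 kcal/mol at PBE0-D3(BJ)/def2-SVP. Where does the step end? It ends with a -26.0 kcal/mol reaction energy in enthalpy between the minima at the two ends of the path at PBE0-D3(BJ)/def2-SVP//B3LYP-D3(BJ)/def2-SVP in the gas phase.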